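On seeing `FC(F)/[CH:9]=[CH:7]/[CH2:5][O:1][CH:3]=[CH2:8]` beside `FC(F)[C@@H:9]([CH2:8][CH:3]=[O:1])[CH:7]=[CH2:5]`, the forecaster thought of a pericyclic shift through a six-membered chair. What can be read off the drawings without any guess? C8-C9 forms and O1-C5 breaks. C3-O1 rises to a double bond, as does C5-C7. C8-C3 drops to a single bond, and so does C7-C9. The difluoromethyl group stands on C9, one end of the new bond.

How high would the barrier be? The forecaster reasoned that the difluoromethyl group would pull electron density away from C9. It reasoned that bonding of C9 to the enol ether terminus would then be less favourable than in the unsubstituted ether. The barrier was therefore expected to lie somewhat above that of the parent, with an added entropic cost expected for locking the flexible chain into the chair.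

What would the saddle point look like? The forecaster assumed that the breaking of the carbon-oxygen bond would be further advanced than the making of the carbon-carbon bond. It expected a long contact between the two carbon termini and a stretched, still partly bound carbon-oxygen distance. Overall progress should be about midway between the two sides, and the forecaster judged the position to be central.

Now the calculation. What must be known before anything else is whether the stationary point is a saddle point at all: the optimised chair, a ring of six reacting atoms, has a single imaginary frequency of 467i cm-1. Which motions carry that mode? O1-C5 makes up 58% of the stretching of the two forming and breaking bonds in the imaginary mode, and C8-C9 makes up 42% of the stretching of the two forming and breaking bonds in the imaginary mode.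

How far apart are the carbon termini? The optimised structure has a C8-C9 distance of 2.33 Å at the transition state, against a C8-C9 distance of 1.54 Å at the product end of the path. The blind forecast of 2.20 Å for C8-C9 at the transition state came out 0.13 Å too short, which counts as a hit.

And the bond that gives way? Here the geometry shows an O1-C5 distance of 1.90 Å, set against an O1-C5 distance of 1.42 Å at the reactant end of the path. For this distance, the blind forecast of 1.92 Å for O1-C5 at the transition state came out 0.02 Å too long, which counts as a hit.

Lengths alone do not say how far a bond has changed, and a measure is needed: bond orders are Wiberg bond orders in the IAO basis and charges are IAO charges, at B3LYP-D3(BJ)/def2-SVP. By that measure the saddle point carries a bond order of 0.31 for C8-C9 at the transition state and a bond order of 0.45 for O1-C5. Turned into progress, C8-C9 stands at 32% of its change in bond order, while O1-C5 stands at 52% of its change in bond order. At the transition state, O1-C5 is further along than C8-C9. On average the two forming and breaking bonds stand at 42% of their change in bond order at the transition state. Where on the way from reactant to product does that place the saddle point? The blind forecast that the transition state would be central holds: the transition state is central.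

What remains is the height, and a height needs a convention: unless something else is named, an energy here is a free energy (low modes after Grimme, 1 atm) at ωB97M-V/def2-TZVP on geometries from B3LYP-D3(BJ)/def2-SVP in the gas phase, and a barrier is counted from the reactant at its lowest located minimum. The two sides of the reaction are separated by a -18.7 kcal/mol reaction energy in free energy (low modes after Grimme, 1 atm) between the separate, relaxed molecules of the two sides at ωB97M-V/def2-TZVP//B3LYP-D3(BJ)/def2-SVP in the gas phase. The climb to the chair comes out as a 33.3 kcal/mol barrier in free energy (low modes after Grimme, 1 atm) above the reactant at its lowest located minimum at ωB97M-V/def2-TZVP//B3LYP-D3(BJ)/def2-SVP in the gas phase. On the height, the blind forecast of 30.5 kcal/mol for the barrier in free energy (low modes after Grimme, 1 atm) above the reactant at its lowest located minimum at ωB97M-V/def2-TZVP//B3LYP-D3(BJ)/def2-SVP in the gas phase came out 2.8 kcal/mol too low.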